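In `CN(C)[c:7]1nc[cH:2][n:3][n:4]1` the dimethylamino group sits on C7, and C7 is bonded to N4 and to a ring nitrogen that carries no label. C2 carries a hydrogen and is bonded to N3, and N3 and N4 are neighbours in the six-membered ring. In `c1coc(C[C:6]#[CH:9])n1` the end carbon C9 carries a hydrogen, while C6 carries the methylene group that links the alkyne to the oxazole ring.

The whole change as drawn is `CN(C)[c:7]1nc[cH:2][n:3][n:4]1.c1coc(C[C:6]#[CH:9])n1>>CN(C)[c:7]1nc[cH:2][cH:9][c:6]1Cc1ncco1.[N:3]#[N:4]`. On the right, the carbon with the methylene group stands next to the carbon with the dimethylamino group in a new six-membered ring, and dinitrogen has left. C7-C6 and C2-C9 form; C7-N4 and N3-C2 break.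

What kind of step is this, and what does its path look like? The saddle point and the minima on both sides were optimised at B3LYP-D3(BJ)/def2-SVP in the gas phase. As drawn, from left to right, this step is a Diels-Alder reaction of a triazine or pyridazine with an alkyne in which dinitrogen leaves in the same kinetic step. From the saddle point the path followed at this level leads down to the aromatic ring and dinitrogen and passes the bicyclic adduct's geometry without stopping at a minimum.

How high is the barrier on these geometries? For what comes, unless something else is named, an energy here is an electronic energy at B3LYP-D3(BJ)/def2-SVP in the gas phase and a barrier is counted from the separated molecules. The geometry's own level gives a barrier of 20.5 kcal/mol at B3LYP-D3(BJ)/def2-SVP in the gas phase, in electronic energy, above the separated molecules.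

What do the other levels give as single points on those geometries? The level that shares its basis set with the geometry's own gives a barrier of 17.7 kcal/mol at PBE0-D3(BJ)/def2-SVP//B3LYP-D3(BJ)/def2-SVP in the gas phase, in electronic energy, above the separated molecules. Two levels with one functional come next. The first of them gives a barrier of 21.4 kcal/mol at M06-2X/6-31G(d)//B3LYP-D3(BJ)/def2-SVP in the gas phase, in electronic energy, above the separated molecules. The second gives a barrier of 25.5 kcal/mol at M06-2X/def2-TZVP//B3LYP-D3(BJ)/def2-SVP in the gas phase, in electronic energy, above the separated molecules. The remaining level gives a barrier of 25.0 kcal/mol at ωB97X-D/6-311+G(d,p)//B3LYP-D3(BJ)/def2-SVP in the gas phase, in electronic energy, above the separated molecules.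

What energy does the whole step carry, from the two reactants to the new ring and dinitrogen? The geometry's own level gives a -91.1 kcal/mol reaction energy at B3LYP-D3(BJ)/def2-SVP in the gas phase, in electronic energy, between the separate, relaxed molecules of the two sides. The single points, in their order, give a -91.8 kcal/mol reaction energy at PBE0-D3(BJ)/def2-SVP//B3LYP-D3(BJ)/def2-SVP in the gas phase, in electronic energy, between the separate, relaxed molecules of the two sides and a -94.2 kcal/mol reaction energy at M06-2X/6-31G(d)//B3LYP-D3(BJ)/def2-SVP in the gas phase, in electronic energy, between the separate, relaxed molecules of the two sides. Then come a -92.9 kcal/mol reaction energy at M06-2X/def2-TZVP//B3LYP-D3(BJ)/def2-SVP in the gas phase, in electronic energy, between the separate, relaxed molecules of the two sides and a -93.4 kcal/mol reaction energy at ωB97X-D/6-311+G(d,p)//B3LYP-D3(BJ)/def2-SVP in the gas phase, in electronic energy, between the separate, relaxed molecules of the two sides.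

How far does each barrier lie from the one at the geometry's own level? Take the levels in that order once again. For the level that shares the basis set, set against B3LYP-D3(BJ)/def2-SVP, PBE0-D3(BJ)/def2-SVP//B3LYP-D3(BJ)/def2-SVP lowers the barrier, counted from the separated molecules, by 2.8 kcal/mol; both barriers are in electronic energy in the gas phase. The two levels with one functional are next, and for the first of them, set against B3LYP-D3(BJ)/def2-SVP, M06-2X/6-31G(d)//B3LYP-D3(BJ)/def2-SVP moves the barrier, counted from the separated molecules, by 0.9 kcal/mol: the two values count as about the same; both barriers are in electronic energy in the gas phase. For the second, set against B3LYP-D3(BJ)/def2-SVP, M06-2X/def2-TZVP//B3LYP-D3(BJ)/def2-SVP raises the barrier, counted from the separated molecules, by 5.0 kcal/mol; both barriers are in electronic energy in the gas phase. The remaining level closes the series: set against B3LYP-D3(BJ)/def2-SVP, ωB97X-D/6-311+G(d,p)//B3LYP-D3(BJ)/def2-SVP raises the barrier, counted from the separated molecules, by 4.5 kcal/mol; both barriers are in electronic energy in the gas phase.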